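What has to be made and what has to be broken in `CC(=O)[CH:2]=[N+:9]=[N-:5].C[C:7](CO)=[CH2:3]>>CC(=O)[C@H:2]1[N:9]=[N:5][C@@:7](C)(CO)[CH2:3]1`? The step drawn here, read from left to right, is a 1,3-dipolar cycloaddition of a diazo compound to an alkene. You make two new bonds, C2-C3 and N5-C7, and the double bonds C2-N9 and C3-C7 each drop to a single bond. Which molecule brings which atoms? On the left, the diazo compound is `CC(=O)[CH:2]=[N+:9]=[N-:5]`. Its chain runs C2, N9, N5: C2 is double-bonded to N9 and N9 to N5, with a formal positive charge on N9 and a formal negative charge on N5. C2 carries one hydrogen and an acetyl group. The alkene is `C[C:7](CO)=[CH2:3]`. Its C3 is a methylene end, and its C7 carries a methyl group and a hydroxymethyl group. And on the right? The product is `CC(=O)[C@H:2]1[N:9]=[N:5][C@@:7](C)(CO)[CH2:3]1`, a ring of five atoms, C2, N9, N5, C7 and C3, with its double bond between N9 and N5. You will find neither formal charge in this drawing. What do the ring carbons hold now? C2 has its hydrogen and the acetyl group, and C7 has the methyl and hydroxymethyl groups. Both C2 and C7 are stereocentres, each drawn with a defined configuration. The energies are electronic, in the gas phase; the geometries come from B3LYP-D3(BJ)/def2-SVP and stay the same at both levels; each reaction energy is taken between the separate, relaxed molecules of the two sides. The reaction energy of this step is -30.4 kcal/mol at B3LYP-D3(BJ)/def2-SVP, -23.9 kcal/mol at B3LYP-D3(BJ)/def2-TZVP; that is a shift of +6.5 kcal/mol. Over 719 counted steps of this class, shifts run from +3.8 kcal/mol to +6.3 kcal/mol in eight cases of ten, with a median of +4.7 kcal/mol; this step is among those counted and lies over that span. With a further step of this class in hand, the estimate of the reaction energy at B3LYP-D3(BJ)/def2-TZVP is the value at B3LYP-D3(BJ)/def2-SVP plus 4.7 kcal/mol; the margin is 1.6 kcal/mol, as far as that span reaches from the median; that margin is on the change of level alone. This step by the rule: -30.4 kcal/mol plus 4.7 kcal/mol comes to -25.7 kcal/mol; the value computed at B3LYP-D3(BJ)/def2-TZVP is -23.9 kcal/mol; 1.8 kcal/mol apart, outside the margin. With the geometries unchanged, a better level, ωB97M-V/def2-TZVP, gives this step a reaction energy of -35.5 kcal/mol.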